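Take the bonds this step has to make and change, and read them off the drawn reaction: `c1(cn([C@H]2[C@@H](C(C)(Oc3c2cc(C#N)cc3)C)O)c(c[c:5]1)=O)N(C(C)=O)C[CH:6]=[CH2:2]>>c1n([C@@H]2c3c(ccc(c3)C#N)OC([C@H]2O)(C)C)c(=O)c[c:5]2[CH2:2][CH:6]CN(c21)C(C)=O`. C2-C5 is the new bond. C2-C6 becomes single. What sits on these atoms? C5 is the radical carbon of a ring that also holds a carbonyl group and a ring nitrogen. The ring carbon next to C5 bears a nitrogen, and that nitrogen carries an acetyl group and the allyl group. C2 is the terminal methylene of the allyl group and C6 is its inner carbon, which bears the unpaired electron in the product. The ring nitrogen carries a fused ring system with a cyano group and a hydroxyl group. As drawn, the step is an attack of an aryl radical on an allyl group that makes a six-membered ring.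

Begin with the allyl double bond: the computation finds C2-C6 of length 1.32 Å at the reactant end of the path. How far apart are C2 and C5 in the transition state, and how long is C2-C6 there? The computed structure shows C2-C5 measuring 2.32 Å at the saddle point, beside C2-C6 at 1.35 Å in the transition structure. And in the closed ring? You find C2-C5 of length 1.51 Å at the product end, with C2-C6 of length 1.49 Å in the path's last minimum.

Now for the energies: values are gas-phase electronic energy, counted from the starting minimum. Behind the structures and energies stands OrbMol v2, which is a neural network potential. How high is the climb? The computation shows a barrier of 6.3 kcal/mol. And where does the step end? It comes out at a reaction energy of -37.4 kcal/mol from start to end of the path. One starting conformer lies behind the barrier. The potential approximates ωB97M-V in def2-TZVPD.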